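The question: what does "the barrier" mean for this step, and which numbers can be quoted for one and the same saddle point?

In the reaction `CC(=O)[C:8]#[N+:3][O-:1].C[C:6]#[C:4]c1ccccn1>>CC(=O)[c:8]1[n:3][o:1][c:6](C)[c:4]1-c1ccccn1`, C8 carries an acetyl group and a triple bond to N3, and N3 bears O1. At the other partner, C4 carries a pyridine ring and C6 a methyl group. Two bonds form, C8-C4 and O1-C6. On the right of the arrow, C8, N3, O1, C6 and C4 make up a ring of five atoms.

As drawn, from left to right, this step is a 1,3-dipolar cycloaddition of a nitrile oxide to an alkyne.

The forecaster reasoned that the acetyl group on C8 should make that carbon the more electrophilic end of the dipole. It reasoned that the pyridine ring should polarise the alkyne and make C4 the nucleophilic end. From these two effects one would expect a barrier below that of a plain nitrile oxide with an unactivated alkyne. The forecaster argued that substituents at both alkyne ends should add a cost, and that the pyridine ring would have to twist partly out of conjugation. The forecaster reasoned that turning two triple bonds into two new sigma bonds and an isoxazole ring should release a great deal of energy, and that lost conjugation of the pyridine ring should temper this slightly.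

How high is the climb? The level is ωB97M-V/def2-TZVP//B3LYP-D3(BJ)/def2-SVP in the gas phase and the energies are given in electronic energy, unless something else is named; a barrier is counted from the separated molecules. The calculation gives a 12.4 kcal/mol barrier in electronic energy above the separated molecules at ωB97M-V/def2-TZVP//B3LYP-D3(BJ)/def2-SVP in the gas phase. As for this climb, the blind forecast of 13.0 kcal/mol for the barrier in electronic energy above the separated molecules at ωB97M-V/def2-TZVP//B3LYP-D3(BJ)/def2-SVP in the gas phase was 0.6 kcal/mol too high, which counts as a hit.

Now the kinds of energy, starting from that bare electronic value. Zero-point energy brings a 13.0 kcal/mol barrier in electronic energy with zero-point energy above the separated molecules at ωB97M-V/def2-TZVP//B3LYP-D3(BJ)/def2-SVP in the gas phase. The enthalpy of activation is the difference in enthalpy between the saddle point and the separated molecules, with vibrational and thermal terms added to the electronic energy. The step has a 12.5 kcal/mol barrier in enthalpy above the separated molecules at ωB97M-V/def2-TZVP//B3LYP-D3(BJ)/def2-SVP in the gas phase. Passing to free energy yields a 26.4 kcal/mol barrier in free energy (harmonic, 1 atm) above the separated molecules at ωB97M-V/def2-TZVP//B3LYP-D3(BJ)/def2-SVP in the gas phase. The treatment of the low modes then gives a 26.9 kcal/mol barrier in free energy (low modes after Grimme, 1 atm) above the separated molecules at ωB97M-V/def2-TZVP//B3LYP-D3(BJ)/def2-SVP in the gas phase. A change of standard state leads to a 24.5 kcal/mol barrier in free energy (harmonic, 1 M) above the separated molecules at ωB97M-V/def2-TZVP//B3LYP-D3(BJ)/def2-SVP in the gas phase. With both changes applied, the saddle point stands at a 25.0 kcal/mol barrier in free energy (low modes after Grimme, 1 M) above the separated molecules at ωB97M-V/def2-TZVP//B3LYP-D3(BJ)/def2-SVP in the gas phase.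

Next comes the level of theory, with the geometries kept: on the geometries optimised at B3LYP-D3(BJ)/def2-SVP, the saddle point's and those of the minima on both sides, the barrier in electronic energy above the separated molecules in the gas phase comes to 8.9 kcal/mol at B3LYP-D3(BJ)/def2-SVP, 9.3 kcal/mol at PBE0-D3(BJ)/def2-SVP, 11.8 kcal/mol at PBE0-D3(BJ)/def2-TZVP, 12.7 kcal/mol at ωB97X-D/def2-SVP and 12.4 kcal/mol at ωB97M-V/def2-TZVP. Taken one at a time, going from B3LYP-D3(BJ)/def2-SVP to PBE0-D3(BJ)/def2-SVP//B3LYP-D3(BJ)/def2-SVP, in electronic energy in the gas phase, moves the barrier, counted from the separated molecules, by 0.4 kcal/mol, which counts as about the same. Likewise, going from B3LYP-D3(BJ)/def2-SVP to PBE0-D3(BJ)/def2-TZVP//B3LYP-D3(BJ)/def2-SVP, in electronic energy in the gas phase, raises the barrier, counted from the separated molecules, by 2.9 kcal/mol. Finally, going from B3LYP-D3(BJ)/def2-SVP to ωB97X-D/def2-SVP//B3LYP-D3(BJ)/def2-SVP, in electronic energy in the gas phase, raises the barrier, counted from the separated molecules, by 3.8 kcal/mol.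

The step leads to the isoxazole ring. The path shows a -69.3 kcal/mol reaction energy in electronic energy between the minima at the two ends of the path at B3LYP-D3(BJ)/def2-SVP in the gas phase. The same minima give a -77.4 kcal/mol reaction energy in electronic energy between the minima at the two ends of the path at ωB97M-V/def2-TZVP//B3LYP-D3(BJ)/def2-SVP in the gas phase. The calculation also yields a -88.1 kcal/mol reaction energy in electronic energy between the separate, relaxed molecules of the two sides at ωB97M-V/def2-TZVP//B3LYP-D3(BJ)/def2-SVP in the gas phase. The blind forecast of -67.0 kcal/mol for the reaction energy in electronic energy between the separate, relaxed molecules of the two sides at ωB97M-V/def2-TZVP//B3LYP-D3(BJ)/def2-SVP in the gas phase was 21.1 kcal/mol too high.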